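The forecaster thought first of the carbon end of the diazo group on seeing the reaction `COc1ccc([CH:3]=[N+:5]=[N-:8])cc1.c1coc([C:6]#[CH:4])n1>>COc1ccc([C@@H:3]2[N:5]=[N:8][C:6](c3ncco3)=[CH:4]2)cc1`. As drawn, from left to right, this step is a 1,3-dipolar cycloaddition of a diazo compound to an alkyne. Partner A is `COc1ccc([CH:3]=[N+:5]=[N-:8])cc1`, which bears C3, N5 and N8, and partner B is `[CH:4]#[C:6]c1ncco1`, which bears C4 and C6.

The atoms C3, N5 and N8 run in a chain, with a formal plus charge on N5 and a formal minus charge on N8. C3 carries a para-methoxyphenyl group and one hydrogen. C4 is the terminal alkyne carbon, and C6 is joined to the oxazole ring at the ring carbon between oxygen and nitrogen. As drawn, C3-C4 and N8-C6 form, and C3, N5, N8, C6 and C4 close a ring of five atoms. In the product, C3 is a ring carbon bearing its hydrogen and the aryl group, C3-N5 has dropped from a double to a single bond, N5 and N8 are joined by a double bond, and C4 and C6 are joined by a double bond.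

The forecaster reasoned that the para-methoxyphenyl group should raise the highest filled orbital of partner A and should make C3 the nucleophilic end. It reasoned that the oxazole ring should lower the empty orbital of partner B and should polarize the alkyne toward C4 as the electrophilic site. The two carbon termini should then interact most strongly, and C3-C4 should be the shorter forming bond at the saddle point. N8-C6 was expected to stay the longer one, since a nitrogen of moderate nucleophilicity should meet a carbon bearing a conjugating ring. The forecaster assumed that the linear alkyne would have to bend at a cost, and that the match of the two partners should keep the barrier in check. It expected a strongly exothermic step. The forecaster concluded that the saddle point should be reached early, with both forming bonds still long against their final lengths.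

The optimised saddle point has a single imaginary frequency of 438i cm-1, and the path has a single stage. The imaginary mode is shared between the two contacts: of the stretching of the two forming bonds in the imaginary mode, C3-C4 makes up 68%, and of the stretching of the two forming bonds in the imaginary mode, N8-C6 makes up 32%.

For the carbon-carbon contact, the optimised structure has C3-C4 at 2.15 Å at the transition state, beside C3-C4 at 1.49 Å at the product end of the path. The blind forecast of 2.22 Å for C3-C4 at the transition state came out 0.07 Å too long, which counts as a hit. The contact from nitrogen to the substituted carbon shows N8-C6 at 2.44 Å, beside N8-C6 at 1.44 Å at the product end of the path. On that contact, the blind forecast of 2.52 Å for N8-C6 at the transition state came out 0.08 Å too long, which counts as a hit.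

The energies come now. Unless the sentence names something else, read every energy as electronic energy at ωB97M-V/def2-TZVP on geometries from B3LYP-D3(BJ)/def2-SVP in the gas phase and every barrier as measured from the complex of the two partners. A useful place to begin is the price each partner pays to reach its saddle-point geometry: the electronic distortion energy of partner A at B3LYP-D3(BJ)/def2-SVP in the gas phase, 15.6 kcal/mol, is larger than that of partner B, 8.2 kcal/mol. Opposite that price stands an electronic interaction energy of -13.9 kcal/mol between the two distorted partners at the transition state at B3LYP-D3(BJ)/def2-SVP in the gas phase.

The medium is a separate question. Going from the gas phase to the SMD (solvation model based on density) continuum model of acetonitrile at B3LYP-D3(BJ)/def2-SVP, in electronic energy, moves the barrier, counted from the separated molecules, by 0.6 kcal/mol: the two values count as about the same. Going from the gas phase to the SMD (solvation model based on density) continuum model of toluene at B3LYP-D3(BJ)/def2-SVP, in electronic energy, moves the barrier, counted from the separated molecules, by 0.2 kcal/mol: the two values count as about the same.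

For the height of the saddle point itself, on the geometries optimised at B3LYP-D3(BJ)/def2-SVP, the saddle point's and those of the minima on both sides, the barrier in electronic energy above the complex of the two partners in the gas phase comes to 18.6 kcal/mol at B3LYP-D3(BJ)/def2-SVP, 16.9 kcal/mol at B3LYP-D3(BJ)/6-31G(d), 16.9 kcal/mol at PBE0-D3(BJ)/def2-SVP, 20.6 kcal/mol at ωB97X-D/6-311+G(d,p) and 19.7 kcal/mol at ωB97M-V/def2-TZVP. The blind forecast of 14.0 kcal/mol for the barrier in electronic energy above the complex of the two partners at ωB97M-V/def2-TZVP//B3LYP-D3(BJ)/def2-SVP in the gas phase came out 5.7 kcal/mol too low. Across the whole path the calculation gives a -49.8 kcal/mol reaction energy at ωB97M-V/def2-TZVP//B3LYP-D3(BJ)/def2-SVP in the gas phase, in electronic energy, between the minima at the two ends of the path.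

The remaining question concerns the electrons and the bonds at the saddle point. Bond orders are Wiberg bond orders in the IAO basis and charges are IAO charges, at B3LYP-D3(BJ)/def2-SVP. In the orbitals of the separate partners, the gap from the HOMO of partner A to the LUMO of partner B at B3LYP-D3(BJ)/def2-SVP, 3.9 eV, is smaller than the gap from the HOMO of partner B to the LUMO of partner A at B3LYP-D3(BJ)/def2-SVP, 5.3 eV. At the saddle point, partner A has given up 0.16 e of charge at the transition state, and partner B has taken up 0.16 e of charge at the transition state. On the carbon terminus of the diazo group the calculation has a charge of -0.22 e on C3 at the reactant end of the path, then a charge of -0.11 e on C3 at the transition state.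

The bonds already present in the partners carry C3-N5 with a bond order of 1.25, C4-C6 with a bond order of 2.49 and N5-N8 with a bond order of 2.31. Of the two new bonds, the bond order of N8-C6 at the transition state, 0.20, is smaller than that of C3-C4, 0.34. Measured against the whole path, C3-C4 has made 33% of its change in bond order at the transition state, while N8-C6 has made 19% of its change in bond order. On average the two forming bonds stand at 26% of their change in bond order. The blind forecast that the transition state would be early holds: this is an early transition state.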